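`C[S:9]Cc1ccco1.C=CC[CH2:1][Br:7]`

On the sulfur S9 of `CSCc1ccco1` sit a methyl group and a methylene group that carries a furan ring. In `C=CC[CH2:1][Br:7]` the carbon C1 carries the bromine Br7, and it is a primary carbon. A single methylene group separates C1 from the double bond at the end of the chain. The reaction as drawn is `C[S:9]Cc1ccco1.C=CC[CH2:1][Br:7]>>C=CC[CH2:1][S@+:9](C)Cc1ccco1.[Br-:7]`. As drawn, from left to right, this step is a bimolecular alkylation of a sulfide by an alkyl halide to a sulfonium salt. S9-C1 forms and C1-Br7 breaks, and the bromine leaves as bromide.

From these structures one would expect the sulfur to attack C1 and push the bromide out. The forecaster reasoned that the furan ring should lower the reactivity of the sulfur only slightly. It reasoned that this sulfur should react about as well as a simple dialkyl sulfide. The forecaster thought that the double bond would give no direct help at C1 and would leave the way in open. The forecaster judged the barrier from a moderately soft sulfur, a primary carbon and the charge that would build up along the path. It reasoned that the new bond would form while the old one broke, with the two changes essentially synchronous. The forecaster pictured a single stage with no intermediate on the way. It concluded that the transition state should be central.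

Now to the calculation. Unless something else is named, an energy here is an electronic energy at B3LYP-D3(BJ)/ma-def2-SVP (with p functions on hydrogen) in a conductor-like polarizable continuum model of acetonitrile, and a barrier is counted from the complex of the two partners; the geometries were optimised in that medium too. The bond orders are of Wiberg's kind, in the IAO basis and the charges are IAO charges.

The atoms to watch are S9, C1 and Br7. For these three, 5% into the stretch of the path in which the bonds change, the electronic energy at B3LYP-D3(BJ)/ma-def2-SVP (with p functions on hydrogen) in a conductor-like polarizable continuum model of acetonitrile stands at 6.9 kcal/mol above the complex of the two partners; S9-C1 is 2.96 Å long (bond order 0.05), C1-Br7 is 2.14 Å long (0.87).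

Where does the transition state lie? The transition state lies at 47% of the stretch of the path in which the bonds change. The blind forecast that the transition state would be central holds: judged by how far the bond changes have come, the transition state is central.

How high is that point? The computed path has a 15.5 kcal/mol barrier in electronic energy above the complex of the two partners at B3LYP-D3(BJ)/ma-def2-SVP (with p functions on hydrogen) in a conductor-like polarizable continuum model of acetonitrile. Beside it stands a 21.8 kcal/mol barrier in electronic energy above the complex of the two partners at ωB97M-V/def2-TZVP//B3LYP-D3(BJ)/ma-def2-SVP (with p functions on hydrogen) in a conductor-like polarizable continuum model of acetonitrile. On the height of the climb, the blind forecast of 22.0 kcal/mol for the barrier in electronic energy above the complex of the two partners at B3LYP-D3(BJ)/ma-def2-SVP (with p functions on hydrogen) in a conductor-like polarizable continuum model of acetonitrile came out 6.5 kcal/mol too high.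

Do S9-C1 and C1-Br7 change together or one after the other? S9-C1 is half changed at 57% of the stretch of the path in which the bonds change, and C1-Br7 is half changed at 44% of that stretch. The blind forecast that the two bonds would change together along the path has the numbers leaning against it: they put the breaking of C1-Br7 ahead, though not by enough on every measure for a firm call. As for the course of the path, the forecast that the path would run in one stage holds: along the path the bonds change in one stage.

Back at S9, C1 and Br7, 95% into the stretch of the path in which the bonds change, the electronic energy at B3LYP-D3(BJ)/ma-def2-SVP (with p functions on hydrogen) in a conductor-like polarizable continuum model of acetonitrile stands at 1.1 kcal/mol above the complex of the two partners; S9-C1 is 2.01 Å long (bond order 0.86), C1-Br7 is 3.00 Å long (0.05). The point at 95% of that stretch is not the path's end: its energy stands 9.4 kcal/mol above the minimum at the product end of the path. For the whole step the calculation gives a -8.3 kcal/mol reaction energy in electronic energy between the minima at the two ends of the path at B3LYP-D3(BJ)/ma-def2-SVP (with p functions on hydrogen) in a conductor-like polarizable continuum model of acetonitrile.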